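What could the forecaster see, and what not? It had the drawn structures and the bonds that change, and it had no number of the calculation. The step as drawn is `CC(=O)[CH:4]=[N+:5]=[N-:7].FC(F)[C:2]#[CH:9]>>CC(=O)[C@H:4]1[N:5]=[N:7][C:2](C(F)F)=[CH:9]1`. As drawn, from left to right, this step is a 1,3-dipolar cycloaddition of a diazo compound to an alkyne. Partner A is `CC(=O)[CH:4]=[N+:5]=[N-:7]`, which bears C4, N5 and N7, and partner B is `[CH:9]#[C:2]C(F)F`, which bears C2 and C9.

What can be read off the drawing? C4 carries an acetyl group and is joined to N5, which is joined to N7. C2 carries the difluoromethyl group, and C9 carries a hydrogen. Two bonds form, C4-C9 and N7-C2. C4-N5 drops to a single bond. The drawn product holds a ring of five atoms, with a double bond N5-N7 and a double bond C9-C2.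

Three things have to be known before this step can be judged: how high the barrier is, how long the forming bonds are at the saddle point, and where on the path that saddle point lies. The drawing answers none of them, so the forecaster had to reason.

The forecaster reasoned that the acetyl group on C4 would pull electron density out of the dipole. It reasoned that the difluoromethyl group on C2 would drain the alkyne as well. Both partners should thus be electron-poor, and the forecaster judged that this mismatched pairing would push the barrier upward. The forecaster concluded with a figure for the barrier above the complex of the two partners.

For the lengths, the forecaster thought that C4 would be the nucleophilic end of the dipole. It reasoned that C9 would be the more positively polarized end of the alkyne and that C2 would be left relatively more negative. C4-C9 should therefore be the more advanced of the two forming bonds, with N7-C2 lagging behind. The forecaster inferred that the ring formation would be strongly exothermic, with two pi bonds traded for two sigma bonds. A transition state early on the path should come from that, with both forming bonds still long.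

Each of these claims needs its number, and a number needs a convention. Unless something else is named, barriers are counted from the complex of the two partners and given in electronic energy, in the gas phase, at ωB97M-V/def2-TZVP//B3LYP-D3(BJ)/def2-SVP. Does the path pass through any intermediate on the way? The path has a single stage.

How high, then, is the saddle point? Two barriers need keeping apart. One is a barrier of 11.8 kcal/mol in electronic energy above the separated molecules at B3LYP-D3(BJ)/def2-SVP in the gas phase. The other, the one in question here, is a barrier of 19.4 kcal/mol in electronic energy above the complex of the two partners at ωB97M-V/def2-TZVP//B3LYP-D3(BJ)/def2-SVP in the gas phase. The blind forecast of 20.5 kcal/mol for the barrier in electronic energy above the complex of the two partners at ωB97M-V/def2-TZVP//B3LYP-D3(BJ)/def2-SVP in the gas phase turned out 1.1 kcal/mol too high, which counts as a hit.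

What is paid for at that point, and what comes back? The electronic distortion energy of partner A at B3LYP-D3(BJ)/def2-SVP in the gas phase, 19.4 kcal/mol, is larger than that of partner B, 9.2 kcal/mol. Against these costs stands an electronic interaction energy of -16.9 kcal/mol between the two distorted partners at the transition state at B3LYP-D3(BJ)/def2-SVP in the gas phase. Which pairing of frontier orbitals has the narrower gap? The gap from the HOMO of partner B to the LUMO of partner A at B3LYP-D3(BJ)/def2-SVP, 6.3 eV, is smaller than the gap from the HOMO of partner A to the LUMO of partner B at B3LYP-D3(BJ)/def2-SVP, 6.8 eV. And what lies at the end of the path? The path closes with a reaction energy of -47.8 kcal/mol in electronic energy between the minima at the two ends of the path at ωB97M-V/def2-TZVP//B3LYP-D3(BJ)/def2-SVP in the gas phase.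

Now the geometry. At the saddle point the reacting atoms form a ring of five atoms. What is the length of C4-C9 there? The optimised structure has a C4-C9 distance of 2.18 Å at the transition state. The forecast of 2.25 Å for C4-C9 turned out 0.07 Å too long, which counts as a hit.

The partner bond needs the same check, and the calculation finds an N7-C2 distance of 2.29 Å. The forecast of 2.50 Å for N7-C2 turned out 0.21 Å too long.

A distance at the saddle point means little without its end value. For reference, the path ends with a C4-C9 distance of 1.49 Å at the product end of the path and an N7-C2 distance of 1.42 Å.

How far have the bonds come by the saddle point? Distances alone leave that open, and a second measure is needed. The charges are IAO charges and the bond orders are of Wiberg's kind, in the IAO basis, at B3LYP-D3(BJ)/def2-SVP. The forming bonds show a C4-C9 bond order of 0.33 at the transition state and an N7-C2 bond order of 0.26. Among the bonds inside the partners stand a C4-N5 bond order of 1.26, a C9-C2 bond order of 2.53 and an N5-N7 bond order of 2.30. Set against the whole path, C4-C9 has covered 32% of the way to its product bond order, and N7-C2 has covered 23% of the way to its product bond order. On average the two forming bonds stand at 28% of their change in bond order. The blind forecast that the transition state would be early holds: the saddle point is early.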